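`[Cu:2]<-1(<-[CH2:1]=[CH:5]1Cn1c2CCCCc2cc1-c1ccccc1)([B:4]1OCCO1)<-[P:3](c1ccccc1)(c1ccccc1)c1ccccc1`

The organic partner is an allyl group on the nitrogen of a tetrahydroindole that carries a phenyl group on its pyrrole ring, and its alkene, C5-C1, sits side-on on Cu2. Here is the step: `[Cu:2]<-1(<-[CH2:1]=[CH:5]1Cn1c2CCCCc2cc1-c1ccccc1)([B:4]1OCCO1)<-[P:3](c1ccccc1)(c1ccccc1)c1ccccc1>>[Cu:2](<-[P:3](c1ccccc1)(c1ccccc1)c1ccccc1)[C@H:5](Cn1c(-c2ccccc2)cc2CCCCc12)[CH2:1][B:4]1OCCO1`. As drawn, the step is an insertion of an alkene into a copper-boron bond that leaves copper on the inner carbon. By the drawing, C1-B4 forms, and Cu2-B4 and Cu2-C1 break. The ligands of Cu2 at the start include triphenylphosphine and a boryl group. The direction of addition was fixed by the drawing and not chosen by the calculation, and the direction that puts Cu2 on C1 is not told here, and no other reactive group of the molecule was tried. All three points were treated as singlets. Both geometries and energies were computed with OrbMol v2 (a neural network potential); OrbMol v2 approximates ωB97M-V/def2-TZVPD, and a small network taught at that level on like steps corrected both geometries and energies. The boryl group is a dioxaborolane ring, with B4 between its two oxygens.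

The forecaster had the structures, the type of step, the method and a remark on the start, and no number. The forecaster treated the boryl group as a strongly electron-releasing, nucleophilic ligand with an empty p orbital on B4, and it reasoned that the unhindered terminal carbon C1 would attack that orbital while C5 stayed on the metal. It described a four-centred migration and judged that the weakly held alkene, on an electron-rich metal and without an acceptor group, needed little distortion. It reasoned that the pyrrole-bearing methylene beside C5 added some bulk and a mild inductive pull in favour of copper on C5, yet it expected neither that distant group nor the moderate donor triphenylphosphine to change the barrier much. The forecaster expected a modest barrier, counted from the side-on complex, and an early saddle point, because a strong carbon-boron bond formed and a copper-carbon sigma bond replaced the weak alkene hold, at the price of the copper-boron bond. It pictured the product as a nearly linear two-coordinate alkylcopper, perhaps with a weak contact from the ring or the boron-bearing carbon. It judged that Cu2-B4 stretched only modestly at the transition state, as boron still bridged copper and C1.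

Gas-phase electronic energy is meant, counted from the starting minimum. This step has a barrier of 10.8 kcal/mol. One initial conformer lies behind the barrier. For the barrier the forecast stood at 11.0 kcal/mol, 0.2 kcal/mol too high. The end lies 25.5 kcal/mol below the start, which leaves a return barrier of 36.3 kcal/mol. For end minus start the forecast stood at -24.0 kcal/mol, 1.5 kcal/mol too high.

Now to the bonds at the metal. Cu2-B4 is 2.04 Å both at the start and at the transition state. On Cu2-B4 at the transition state the forecaster said 2.13 Å, which is 0.09 Å too long. At the start Cu2-C1 is 2.01 Å, at the saddle point 1.98 Å, at the end 2.94 Å. Cu2-C5 passes from 2.12 Å at the start to 1.99 Å at the transition state and to 1.96 Å at the end. Cu2-P3 is 2.25 Å at the start, 2.17 Å in the transition structure and 2.22 Å at the end. At the start C5-C1 is 1.38 Å, at the transition state 1.48 Å, at the end 1.55 Å. C1-B4 is 1.56 Å at the end. No length is given for C1-B4 in the transition structure, where the method is less certain.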